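`CO/[CH:4]=[CH:3]/[CH:2]=[CH:9]/C.FC(F)C[CH:7]=[O:1]`

What happens to the barrier of this ring closure when the methoxy group on C4 is replaced by a formyl group?

Let us begin with the drawings. The methoxy member is `CO/[CH:4]=[CH:3]/[CH:2]=[CH:9]/C.FC(F)C[CH:7]=[O:1]>>CO[C@@H:4]1[CH:3]=[CH:2][C@H:9](C)[O:1][C@H:7]1CC(F)F`, and the formyl member is `C/[CH:9]=[CH:2]/[CH:3]=[CH:4]/C=O.FC(F)C[CH:7]=[O:1]>>C[C@H:9]1[CH:2]=[CH:3][C@@H:4](C=O)[C@H:7](CC(F)F)[O:1]1`. Both dienes run C4, C3, C2, C9. C9 carries a methyl group in both, and C4 carries the group that varies. The partner is the same aldehyde, `[O:1]=[CH:7]CC(F)F`, with its carbonyl carbon C7 and its oxygen O1. Two bonds form, C4-C7 and C9-O1, so a six-membered ring closes. C3-C2 rises to a double bond. C4-C3 drops to a single bond, and so do C2-C9 and C7-O1. The varied group therefore sits directly on an atom that gains a bond.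

Now consider what a forecaster made of the structures alone. The forecaster reasoned that the formyl group would draw electron density out of the diene, above all from C4, but it mistook the site, as this group draws π density mainly from C3 and C9. It thought the aldehyde would want electrons too, so neither partner would be set up to give them. The forecaster expected the methoxy group to push density into the diene and raise its occupied frontier orbital. The forecaster concluded that the methoxy member would have the lower barrier, and it also guessed the size of the gap.

Unless something else is named, barriers are counted from the separated molecules and given in electronic energy, in the gas phase, at ωB97M-V/def2-TZVP//B3LYP-D3(BJ)/def2-SVP. On the direction of the effect, the blind forecast that the methoxy member would have the lower barrier does not hold: the barrier in electronic energy above the separated molecules at ωB97M-V/def2-TZVP//B3LYP-D3(BJ)/def2-SVP in the gas phase for the formyl member, 22.3 kcal/mol, is lower than that for the methoxy member, 24.2 kcal/mol. The blind forecast of 5.0 kcal/mol for the gap by which the methoxy member would lie below the other, both barriers taken in electronic energy above the separated molecules at ωB97M-V/def2-TZVP//B3LYP-D3(BJ)/def2-SVP in the gas phase, came out 6.9 kcal/mol too large. Between the two members, the barrier in electronic energy above the separated molecules at ωB97M-V/def2-TZVP//B3LYP-D3(BJ)/def2-SVP in the gas phase of the formyl member lies 1.9 kcal/mol below that of the methoxy member.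

Now take the two transition states bond by bond. The varied group stands on C4. The bond to ask about next is C4-C7. At that atom, C4-C7 at the transition state of the formyl member, 2.14 Å, is longer than that bond at the transition state of the methoxy member, 2.03 Å. At the other end of the diene, C9-O1 at the transition state of the formyl member, 1.93 Å, is shorter than that bond at the transition state of the methoxy member, 1.99 Å.

Next we can ask how far the bonds have come, and one definition is needed for that: by bond order is meant the Wiberg bond order in the IAO basis, at B3LYP-D3(BJ)/def2-SVP. The mean share of their change in bond order that the two forming bonds have made at the transition state of the methoxy member, 45%, and that at the transition state of the formyl member, 43%, are about the same. As for how evenly the two bonds change, the synchronicity at the transition state of the methoxy member, 0.90, is smaller than that at the transition state of the formyl member, 0.99. At the transition state of the formyl member, C9-O1 and C4-C7 are about equally far along. The transition state is central in both members.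

The step ends in the ring products, and for these the reaction energy in electronic energy between the separate, relaxed molecules of the two sides at ωB97M-V/def2-TZVP//B3LYP-D3(BJ)/def2-SVP in the gas phase for the formyl member, -24.0 kcal/mol, is higher than that for the methoxy member, -25.1 kcal/mol. For comparison, the barrier in electronic energy above the separated molecules at B3LYP-D3(BJ)/def2-SVP in the gas phase for the methoxy member, 17.3 kcal/mol, and that for the formyl member, 17.4 kcal/mol, are about the same.

Does the C4-C7 distance at the transition state go along with the barrier here?

In this pair the lower barrier in electronic energy above the separated molecules at ωB97M-V/def2-TZVP//B3LYP-D3(BJ)/def2-SVP in the gas phase goes with the longer C4-C7 distance at the transition state.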